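The two reactions are drawn as `[CH3:6][OH:5].CC(C)(c1ccccn1)[CH:7]=[O:9]>>[CH2:6]=[O:5].CC(C)(c1ccccn1)[CH2:7][OH:9]` for the 2-pyridyl member and `[CH3:6][OH:5].CC(C)(c1cccc(F)c1)[CH:7]=[O:9]>>[CH2:6]=[O:5].CC(C)(c1cccc(F)c1)[CH2:7][OH:9]` for the 3-fluorophenyl member. Each of the two reactions drawn here, read from left to right, is an uncatalysed transfer of two hydrogens from an alcohol to a carbonyl group.

What stays the same in both is the alcohol and the set of reacting atoms. In the 2-pyridyl member and the 3-fluorophenyl member alike, methanol hands H5 from its oxygen O5 and H6 from its carbon C6 to an aldehyde group made up of C7 and O9. H6-C6 breaks and O5-H5 breaks. H6-C7 forms and H5-O9 forms. C6-O5 rises to a double bond, and C7-O9 drops to a single bond. In each aldehyde, C7 is bonded to a quaternary carbon that also carries two methyl groups. The one group that is changed is the aromatic ring on this quaternary carbon. The 2-pyridyl member has a pyridine ring joined through the carbon beside its ring nitrogen. The 3-fluorophenyl member has a benzene ring with a fluorine at the meta position. Neither ring stands on a reacting atom: the ring carbon of attachment lies two bonds from C7, the ring nitrogen three and the fluorine five. Each reaction yields formaldehyde, `[CH2:6]=[O:5]`. The second product is a primary alcohol, `CC(C)([CH2:7][OH:9])c1ccccn1` in the 2-pyridyl member and `CC(C)([CH2:7][OH:9])c1cccc(F)c1` in the 3-fluorophenyl member, with the former H6 on C7 and the former H5 on O9.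

No structure is optimised anew for the other kind of energy: geometries and harmonic frequencies are those of B3LYP-D3(BJ)/def2-SVP; either member's barrier starts from the separated molecules; the numbers compared are barriers at B3LYP-D3(BJ)/def2-SVP in the gas phase; a gap is called only where it is larger than 1.0 kcal/mol; for the free energies every molecule counts as an ideal gas at 1 atm and 298.15 K; from two separated molecules a barrier in free energy also counts the free motion that is lost when the two move as one at the saddle point, which the electronic energy leaves out. In electronic energy, the 2-pyridyl member has a barrier of 19.7 kcal/mol and the 3-fluorophenyl member one of 21.6 kcal/mol; the gap is 1.9 kcal/mol, and the lower barrier is the 2-pyridyl member's. In free energy one finds a barrier of 29.8 kcal/mol for the 2-pyridyl member and of 31.6 kcal/mol for the 3-fluorophenyl member; the 2-pyridyl member's is the lower by 1.8 kcal/mol. The change from electronic energy to free energy moves the 2-pyridyl member's barrier by +10.1 kcal/mol and the 3-fluorophenyl member's by +10.0 kcal/mol; taken as the 3-fluorophenyl member's barrier less the 2-pyridyl member's, the gap is +1.9 kcal/mol in electronic energy and +1.8 kcal/mol in free energy, a move of 0.1 kcal/mol. Taking the counted pairs of the class together, 251 pairs of 227 reactions, a barrier's move has a median size of 9.8 kcal/mol, a gap's move one of 0.5 kcal/mol, and eight of ten gaps move by no more than 0.9 kcal/mol; 135 of the pairs have a gap that is called in electronic energy: in free energy the order is kept in 109 of these, turned round in none and too close to call in 26; this pair is one of those counted. For a further pair of this class, take the gap in electronic energy as the estimate of the gap in free energy, usually to within 0.9 kcal/mol; against a gap's 0.5 kcal/mol, a barrier's own median move is 9.8 kcal/mol: twice as much or more; these numbers leave aside how near the harmonic treatment comes to the truth. For this pair the gap's move is 0.1 kcal/mol: within the 0.9 kcal/mol that covers eight cases of ten; the 2-pyridyl member has the lower barrier in electronic energy and in free energy alike: the order holds.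

How often such an estimate holds was counted on some computed cases of the class; for further cases it may hold less often.

B3LYP-D3(BJ)/def2-SVP puts the electronic barriers too low: on the same geometries ωB97M-V/def2-TZVP gives 28.7 kcal/mol for the 2-pyridyl member and 30.6 kcal/mol for the 3-fluorophenyl member.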